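Which bonds have to be made and which broken between the labelled atoms of `C[C:7](C)=[S+:9][O-:4].c1coc([C:3]#[CH:5])c1>>C[C:7]1(C)[S:9][O:4][CH:5]=[C:3]1c1ccco1`?

The step drawn here, read from left to right, is a 1,3-dipolar cycloaddition of a sulfine (a thiocarbonyl oxide) to an alkyne.

Two bonds have to be made, C7-C3 and O4-C5, and no bond is gone outright from the drawing. Take the left side one molecule at a time. The sulfine `C[C:7](C)=[S+:9][O-:4]` has a central sulfur, S9, with a double bond to C7 and a single bond to O4; S9 bears the formal positive charge and O4 the formal negative one. C7 carries two methyl groups. The alkyne `[CH:5]#[C:3]c1ccco1` has its triple bond between C3 and C5; it is a terminal alkyne, with one hydrogen on C5 and a furan ring on C3, joined through the ring carbon next to the ring oxygen. On the right stands one neutral molecule, `C[C:7]1(C)[S:9][O:4][CH:5]=[C:3]1c1ccco1`, with a five-membered ring of C7, S9, O4, C5 and C3. The new bond C7-C3 joins the carbon with the two methyl groups to the carbon with the furan ring, and the new bond O4-C5 joins the oxygen to the carbon with the hydrogen. C7-S9 drops to a single bond, and C3-C5 is a double bond on this side, with S9 and O4 free of formal charge.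

A reaction energy is the difference between the separate, relaxed molecules of the two sides; the two levels differ in how the energy is computed, not in the structures: the geometries are those of B3LYP-D3(BJ)/def2-SVP; the energies are electronic, in the gas phase. The reaction energy of this step is -60.4 kcal/mol at B3LYP-D3(BJ)/def2-SVP, -48.8 kcal/mol at ωB97M-V/def2-TZVP: a shift of +11.6 kcal/mol. Within the class, over 679 counted steps, the same change of level shifts the reaction energy by +11.6 kcal/mol in the median, by +9.0 kcal/mol to +13.7 kcal/mol in eight of ten; this step, one of those counted, lies inside that span. With a further step of this class in hand, the reaction energy at ωB97M-V/def2-TZVP is estimated as the one at B3LYP-D3(BJ)/def2-SVP plus 11.6 kcal/mol, allowing 2.6 kcal/mol (how far that span reaches from its median); the margin is on the shift between the two levels alone, not on how accurate either level is. Worked on this step, -60.4 kcal/mol plus 11.6 kcal/mol makes -48.8 kcal/mol: the value at ωB97M-V/def2-TZVP, to the tenth.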